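Bonds to make and break in `Brc1cnc[c:6]([N:1]=[N+:2]=[N-:5])[n:3]1>>Brc1cnc[c:6]2[n:1][n:2][n:5][n:3]12`: I count one to make, N3-N5, and none to break.

I read the drawing. The left side has a six-membered ring with two ring nitrogens and a bromine. N3 is one of those ring nitrogens. C6 is its neighbour and carries the azide chain: N1, then N2, then N5. The bromine sits on the other ring carbon beside N3. So the chain end N5 has to reach N3. On the right, a five-membered ring is fused to the six-membered ring. Nothing leaves, and the bromine stays on its carbon.

As drawn, from left to right, this step is an azide-tetrazole ring closure.

With the structures in hand, I fix where the geometries come from. The saddle point and the minima on both sides were optimised at B3LYP-D3(BJ)/def2-SVP. Two further levels, ωB97M-V/def2-TZVP and ωB97X-D/def2-TZVP, are single points on those structures. I keep my questions plain. How high is the saddle point above the azide? What does each of the other levels give for it? How far does each of those numbers stand from the one at the geometry's own level?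

Now I need an energy. Unless the sentence names something else, read every energy as electronic energy at B3LYP-D3(BJ)/def2-SVP in the gas phase and every barrier as measured from the reactant at its lowest located minimum. The climb from the azide to the saddle point is a barrier that comes to 23.9 kcal/mol above the reactant at its lowest located minimum, in electronic energy at B3LYP-D3(BJ)/def2-SVP in the gas phase. Next on my list stands a barrier that comes to 22.7 kcal/mol above the reactant at its lowest located minimum, in electronic energy at ωB97M-V/def2-TZVP//B3LYP-D3(BJ)/def2-SVP in the gas phase. The remaining level gives a barrier that comes to 24.6 kcal/mol above the reactant at its lowest located minimum, in electronic energy at ωB97X-D/def2-TZVP//B3LYP-D3(BJ)/def2-SVP in the gas phase.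

I turn to the two ends of the path. How does the fused product sit against the azide? I start again from the geometry's own level and write down a 7.7 kcal/mol reaction energy between the reactant and the product, each at its lowest located minimum, in electronic energy at B3LYP-D3(BJ)/def2-SVP in the gas phase. Beside it I set a 1.8 kcal/mol reaction energy between the reactant and the product, each at its lowest located minimum, in electronic energy at ωB97M-V/def2-TZVP//B3LYP-D3(BJ)/def2-SVP in the gas phase. Then comes a 3.4 kcal/mol reaction energy between the reactant and the product, each at its lowest located minimum, in electronic energy at ωB97X-D/def2-TZVP//B3LYP-D3(BJ)/def2-SVP in the gas phase.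

Back to the saddle point, taking the levels in the same order. In electronic energy in the gas phase, the change from B3LYP-D3(BJ)/def2-SVP to ωB97M-V/def2-TZVP//B3LYP-D3(BJ)/def2-SVP lowers the barrier, counted from the reactant at its lowest located minimum, by 1.2 kcal/mol. Then, in electronic energy in the gas phase, the change from B3LYP-D3(BJ)/def2-SVP to ωB97X-D/def2-TZVP//B3LYP-D3(BJ)/def2-SVP moves the barrier, counted from the reactant at its lowest located minimum, by 0.7 kcal/mol: the two values count as about the same.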